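`N#CC[N:9]=[N+:3]=[N-:5].C[C:6](C)=[CH2:4]>>C[C:6]1(C)[N:5]=[N:3][N:9](CC#N)[CH2:4]1`

`N#CC[N:9]=[N+:3]=[N-:5].CC(=O)[C:6](C)=[CH2:4]>>CC(=O)[C@:6]1(C)[N:5]=[N:3][N:9](CC#N)[CH2:4]1`

Read from left to right, both reactions drawn here are of one class: each is a 1,3-dipolar cycloaddition of an azide to an alkene.

Both reactions start from the same azide, azidoacetonitrile, whose chain N9-N3-N5 is joined through N9 to a methylene carbon bearing the cyano group, and from an alkene whose methylene end, C4, is double-bonded to C6. In both, two new bonds form: N9-C4 joins the substituted azide nitrogen to the methylene end, and N5-C6 joins the terminal azide nitrogen to the other alkene carbon. As drawn, no bond breaks outright: N9-N3 drops to a single bond, and C4-C6 drops to a single bond. In the methyl member the alkene is isobutene, with two methyl groups on C6. In the acetyl member an acetyl group, bonded through its carbonyl carbon, stands on C6 in place of one of these methyl groups. This is the one change between the members, and it sits directly on C6, an atom that gains a bond in the reaction. Each product has a five-membered triazoline ring of N9, N3, N5, C6 and C4, with N3 and N5 doubly bonded and the cyanomethyl group on N9. In the acetyl member's product C6 is a stereocentre, drawn in one configuration.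

No structure is optimised anew for the other kind of energy: geometries and harmonic frequencies are those of B3LYP-D3(BJ)/def2-SVP; no lower barrier is named where the two lie within 1.0 kcal/mol; for either member a barrier is the height above the separated molecules; the numbers compared are barriers at B3LYP-D3(BJ)/def2-SVP in the gas phase; the free energies are for 298.15 K, each molecule taken as an ideal gas at 1 atm; the free energy, unlike the electronic energy, counts that two separate molecules give up free motion to reach one saddle point.

The methyl member's barrier stands at 13.2 kcal/mol and the acetyl member's at 10.8 kcal/mol in electronic energy: the acetyl member has the lower one, by 2.4 kcal/mol.

In free energy the barrier is 26.5 kcal/mol for the methyl member and 24.5 kcal/mol for the acetyl member: the acetyl member has the lower one, by 2.0 kcal/mol.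

The change from electronic energy to free energy moves the methyl member's barrier by +13.3 kcal/mol and the acetyl member's by +13.7 kcal/mol; the acetyl member's barrier less the methyl member's makes a gap of -2.4 kcal/mol before the change and of -2.0 kcal/mol after, a move of 0.4 kcal/mol.

With 490 pairs of 505 reactions of this class counted, by size, the median move is 13.8 kcal/mol for a barrier and 0.5 kcal/mol for a gap, and eight gaps of ten move by 1.0 kcal/mol or less; among the 278 pairs with a called gap in electronic energy the order is the same in free energy for 222, the other way round for none and too close to call for 56; this pair is one of those counted.

With a further pair of the class in view, the gap in free energy is estimated as the gap in electronic energy, plus or minus 1.0 kcal/mol in eight cases of ten; a single barrier is another matter: its median move, 13.8 kcal/mol, is at least twice the gap's, 0.5 kcal/mol; what is counted is how the change of the kind of energy carries through a pair, not the error of the harmonic treatment.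

The gap of this pair moves by 0.4 kcal/mol, which lies within the 1.0 kcal/mol of eight in ten; the order of the two holds, with the acetyl member the lower in electronic energy as in free energy.

How often such an estimate holds was counted on some computed cases of the class; for further cases it may hold less often.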